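I start with what is drawn. One partner is `C[N:3]=[CH2:5]`. N3 carries a methyl group and holds a double bond to C5, and C5 is a methylene end. The other partner is `C[N:8](N)[CH2:9]C`. N8 carries three groups: a methyl group, an amino group and an ethyl group. C9 is the ethyl carbon attached to N8. All atoms are neutral as drawn.

The product is `C[N:3]([CH2:5][N:8](C)N)[CH2:9]C`. I read it the same way. N3 now carries its methyl group, the ethyl group and C5. C5 sits between N3 and N8. N8 keeps its methyl and amino groups. So the ethyl group has changed nitrogen.

I commit to the list of changes. Two bonds form: N8-C5 and C9-N3. One bond breaks: C9-N8. C5-N3 drops to a single bond. The methyl groups and the amino group stay where they are. At the transition state the reacting atoms form a ring of four atoms: N3, C5, N8 and C9. I hold on to that list.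

What would one expect from these structures alone? The forecaster reasoned that a saturated carbon passing between two nitrogens would set the height of the barrier. It reasoned that the amino group beside N8 would make N8 a strong nucleophile. The open carbon C5 should then take the attack. The forecaster expected N8 to lean onto C5 at the start. Only then should C9-N8 loosen. The forecaster expected N3 to capture C9 at that stage. The forecaster concluded that the path would run in two recognizable stages: addition at C5, then the shift of the ethyl group. Within the shift the loosening of C9-N8 should run ahead of the making of C9-N3. The forecaster thought that the four-membered arrangement would force a long forming bond. The forecaster inferred that the transition state would be late because the decisive reorganization would come once the addition was largely complete.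

Now I follow the path from the reactant end. I need a convention for the energies. Unless something else is named, an energy here is an electronic energy at B3LYP-D3(BJ)/def2-SVP in the gas phase, and a barrier is counted from the complex of the two partners. I need one for the bonds as well. By bond order is meant the Wiberg bond order in the IAO basis.

I watch three bonds: N8-C5, C9-N3 and C9-N8. What lengths and bond orders do they show on the climb? 26% into the stretch of the path in which the bonds change, the electronic energy at B3LYP-D3(BJ)/def2-SVP in the gas phase stands at 35.4 kcal/mol above the complex of the two partners; N8-C5 is 1.87 Å long (bond order 0.37), C9-N3 is 2.66 Å long (0.01), C9-N8 is 1.57 Å long (0.92).

I go on to the top of the climb. Where does the transition state lie on this stretch? The transition state lies at 69% of the stretch of the path in which the bonds change. The blind forecast that the transition state would be late holds: judged by how far the bond changes have come, the transition state is late.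

How high is that top? The calculation finds a 71.3 kcal/mol barrier in electronic energy above the complex of the two partners at B3LYP-D3(BJ)/def2-SVP in the gas phase. Beside it stands a 76.3 kcal/mol barrier in electronic energy above the complex of the two partners at ωB97M-V/def2-TZVP//B3LYP-D3(BJ)/def2-SVP in the gas phase. As to the height of the climb, the blind forecast of 42.0 kcal/mol for the barrier in electronic energy above the complex of the two partners at B3LYP-D3(BJ)/def2-SVP in the gas phase was 29.3 kcal/mol too low.

Now the sequence. Do the bonds change together or one after the other? I take the midpoint of each change in turn. N8-C5 reaches half of its change at 34% of the stretch of the path in which the bonds change, C9-N3 reaches half of its change at 75% of that stretch, and C9-N8 reaches half of its change at 62% of that stretch. Along the path C9-N3 lags behind N8-C5, and along the path N8-C5 changes before C9-N8. Now the two bonds of the ethyl carbon: the blind forecast that C9-N8 would change before C9-N3 along the path has the numbers leaning its way: they put C9-N8 ahead, though not by enough on every measure for a firm call. And the shape of the whole path? The forecast that the path would run in two stages does not hold: the path has a single stage.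

One more point remains for me to read. How do the three bonds stand at the closing edge of the stretch? 100% into the stretch of the path in which the bonds change, the electronic energy at B3LYP-D3(BJ)/def2-SVP in the gas phase stands at 43.6 kcal/mol above the complex of the two partners; N8-C5 is 1.44 Å long (bond order 0.99), C9-N3 is 1.86 Å long (0.85), C9-N8 is 2.43 Å long (0.04).

The point at 100% of that stretch is not the path's end: its energy stands 53.7 kcal/mol above the minimum at the product end of the path. The whole step has a reaction energy in electronic energy between the minima at the two ends of the path at B3LYP-D3(BJ)/def2-SVP in the gas phase that comes to -10.1 kcal/mol.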